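Begin at the reactant end of the path, before any bond has started to change. Here is the whole reaction with its labels: `c1ccc([C:8]#[N+:9][N-:1][C:4](c2cccnc2)=[CH2:2])cc1>>c1ccc([C:8]2=[N:9][N:1]=[C:4](c3cccnc3)[CH2:2]2)cc1`. The step drawn here, read from left to right, is a 1,5-electrocyclisation of an N-vinyl nitrile imine.

What do you have on the left? Take the open chain of five heavy atoms, C8, N9, N1, C4 and C2, and read it from one end. C8 is a carbon with a phenyl group on it, and it is drawn with a triple bond to N9. N9 bears a formal positive charge. N1, the next atom along, bears a formal negative charge, and it has a single bond to N9 and a single bond to C4. C4 is the inner carbon of the vinyl group. It holds a pyridine ring, attached at a carbon with one ring carbon between it and the ring nitrogen, and it is drawn with a double bond to C2. C2 is a methylene end, with two hydrogens and no other group. Neither nitrogen carries a substituent.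

And on the right? The product is drawn with no formal charges, and it holds a five-membered ring with two adjacent nitrogens. Its ring is made of C8, N9, N1, C4 and C2.

Which bonds change? C2 and C8, the two ends of the chain, are unbonded on the left and bonded on the right, so C8-C2 is the new bond, and it closes the ring. C4-C2 drops to a single bond. N1-C4 rises to a double bond. C8-N9, drawn triple on the left, is drawn double on the right. No bond is marked as breaking in this step.

What do the reacting atoms bear in the product? C8 keeps its phenyl group and has bonds to N9 and C2. C4 keeps its pyridine ring and has bonds to N1 and C2. C2 keeps its two hydrogens. The phenyl group and the pyridine ring therefore stand on the two ring carbons next to C2.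

A bond's progress is the share made of its change in Wiberg bond order from end to end of the path; the energies, electronic, in the gas phase, at B3LYP-D3(BJ)/def2-SVP, count from the minimum at the reactant end of the path. 16.0 kcal/mol is the barrier, -41.9 kcal/mol the reaction energy. At the saddle point C8-C2 measures 2.42 Å (bond order 0.31). 26%: so far the forming bond has come at the saddle point; over 104 steps of the class, computed alike, the median is 26%, and the middle eight tenths run from 25% to 28%: this step lies at that median. Up to a reaction energy of -39.9 kcal/mol, their median, these steps make up the more downhill half, with saddle points at a median of 26%; the other half at 27%: within a point of each other: in this class the two halves do not part; this step is of the more downhill half. Over 154 classes computed alike the classes' saddle points lie at a median of 26% in the most downhill third of the classes, by their median reaction energies (-108.0 kcal/mol to -35.0 kcal/mol), of 39% in the middle third and of 51% in the third at the uphill end (-10.0 kcal/mol to +38.3 kcal/mol); this step's class, at -39.9 kcal/mol, stands in the first third; for related steps textbooks know this direction, the more downhill the earlier the saddle point, as the Hammond postulate. A next step of this step's class has 2 points to allow for around the class's median: eight of ten or more of its steps keep within that. On the same geometries the more reliable ωB97M-V/def2-TZVP gives this step a reaction energy of -52.2 kcal/mol. At ωB97M-V/def2-TZVP the median reaction energy for this step's class would be about -51 kcal/mol in place of -39.9 kcal/mol.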